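Look at the two molecules on the board, `C[CH2:5][OH:6]` and `C[C:3](C)=[N:9]c1cccc(F)c1`. What sits on the reacting atoms? C5 carries a methyl group, two hydrogens, one of them H5, and the oxygen O6, and O6 carries H6. C3 carries two methyl groups and a double bond to N9, and N9 carries a phenyl ring with fluorine meta to the nitrogen. Now you can write the whole step as drawn: `C[CH2:5][OH:6].C[C:3](C)=[N:9]c1cccc(F)c1>>C[CH:5]=[O:6].C[CH:3](C)[NH:9]c1cccc(F)c1`.

The step drawn here, read from left to right, is an uncatalysed transfer of two hydrogens from an alcohol to an imine.

Which bonds must change? Read it off the drawing: H5 moves from C5 to C3, and H6 moves from O6 to N9. So H5-C5 and O6-H6 break, while H5-C3 and H6-N9 form. C5-O6 rises to a double bond, and C3-N9 drops to a single bond.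

The saddle point and the minima on both sides were optimised at B3LYP-D3(BJ)/def2-SVP, and every other level here is a single point on those geometries. What is open for you now? How high is the barrier at each level, and how far does the number differ from level to level? Here the level is B3LYP-D3(BJ)/def2-SVP in the gas phase, energies are told in electronic energy and a barrier is measured from the separated molecules, save where something else is named.

Start with the shifts. Take the dispersion term: at B3LYP-D3(BJ)/def2-SVP, in electronic energy, the D3(BJ) dispersion term lowers the barrier, counted from the separated molecules, by 7.9 kcal/mol. And the remaining level? Set against B3LYP-D3(BJ)/def2-SVP, B3LYP/6-31G(d)//B3LYP-D3(BJ)/def2-SVP raises the barrier, counted from the separated molecules, by 10.0 kcal/mol; both barriers are in electronic energy in the gas phase.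

Now the barriers themselves, in the same order. First comes a 17.7 kcal/mol barrier at B3LYP-D3(BJ)/def2-SVP in the gas phase, in electronic energy, above the separated molecules. Next you read a 25.6 kcal/mol barrier at B3LYP/def2-SVP//B3LYP-D3(BJ)/def2-SVP in the gas phase, in electronic energy, above the separated molecules. The third entry is a 27.7 kcal/mol barrier at B3LYP/6-31G(d)//B3LYP-D3(BJ)/def2-SVP in the gas phase, in electronic energy, above the separated molecules.

And how do the two sides of the drawn step lie against each other? Take the levels in the same order once more. You begin with a reaction energy of -8.5 kcal/mol at B3LYP-D3(BJ)/def2-SVP in the gas phase, in electronic energy, between the separate, relaxed molecules of the two sides. Next stands a reaction energy of -8.0 kcal/mol at B3LYP/def2-SVP//B3LYP-D3(BJ)/def2-SVP in the gas phase, in electronic energy, between the separate, relaxed molecules of the two sides. The third entry is a reaction energy of -6.8 kcal/mol at B3LYP/6-31G(d)//B3LYP-D3(BJ)/def2-SVP in the gas phase, in electronic energy, between the separate, relaxed molecules of the two sides. Outside that comparison, ωB97M-V/def2-TZVP, which benchmarks usually find more accurate, gives this step a barrier of 29.3 kcal/mol on the same geometries.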